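I start with what is drawn: `CCOc1cccc[n:2]1.C=C[CH2:3][Br:4]>>C=C[CH2:3][n+:2]1ccccc1OCC.[Br-:4]`. N2 is a ring nitrogen, and the ring carbon right next to it carries the ethoxy group. The other neighbour of N2 in the ring is a plain ring carbon with a hydrogen on it. C3 is a methylene carbon, with Br4 on one side and a vinyl group on the other. On the right of the arrow, N2 carries a positive formal charge and Br4 stands alone as an anion. The ethoxy group and the vinyl group are still there, with their connections as before. I read off the changes: N2-C3 forms, and C3-Br4 breaks. That is all that happens in this step.

The step drawn here, read from left to right, is a Menshutkin-type alkylation of an azine at nitrogen by an alkyl halide.

Now the questions. How high is the barrier? From which starting point do I count it? How does the number move when I change the method? And what does the medium do to it?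

I fix my convention here: barriers are counted from the separated molecules; the geometries were optimised in that medium too; unless something else is named they are given in electronic energy, in a conductor-like polarizable continuum model of acetonitrile, at ωB97M-V/def2-TZVP//B3LYP-D3(BJ)/ma-def2-SVP (with p functions on hydrogen). On that footing, the calculation assigns the step a barrier in electronic energy above the separated molecules at ωB97M-V/def2-TZVP//B3LYP-D3(BJ)/ma-def2-SVP (with p functions on hydrogen) in a conductor-like polarizable continuum model of acetonitrile that comes to 15.8 kcal/mol.

I take up the starting point next. The two partners can also sit together as a complex, and that complex is a minimum at the reactant end of the path. I now start my count there. The same saddle point then carries a barrier in electronic energy above the complex of the two partners at ωB97M-V/def2-TZVP//B3LYP-D3(BJ)/ma-def2-SVP (with p functions on hydrogen) in a conductor-like polarizable continuum model of acetonitrile that comes to 18.6 kcal/mol.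

I have two zeros for one saddle point, and I want the distance between them. I go to the method that produced the geometries. There, counted from the complex of the two partners the barrier in electronic energy at B3LYP-D3(BJ)/ma-def2-SVP (with p functions on hydrogen) in a conductor-like polarizable continuum model of acetonitrile is 3.6 kcal/mol higher than counted from the separated molecules. One caution: in a basis of this size each partner borrows the other's basis functions once the two are close, which lowers the complex and the transition state by a few kcal/mol against the separated molecules (basis-set superposition).

That settles the starting point for me. I return to the separated molecules and turn to the method. I set all of the methods side by side. Keeping the structures of the saddle point and of the minima on both sides as B3LYP-D3(BJ)/ma-def2-SVP (with p functions on hydrogen) gave them, the barrier in electronic energy above the separated molecules in a conductor-like polarizable continuum model of acetonitrile is 8.6 kcal/mol at B3LYP-D3(BJ)/ma-def2-SVP (with p functions on hydrogen), 9.9 kcal/mol at B3LYP-D3(BJ)/def2-TZVP, 16.9 kcal/mol at M06-2X/def2-TZVP, 13.7 kcal/mol at PBE0-D3(BJ)/def2-TZVP and 15.8 kcal/mol at ωB97M-V/def2-TZVP.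

The medium comes last. I keep the method and the structures and take three media in turn. For the first, going from the gas phase to a conductor-like polarizable continuum model of dichloromethane at B3LYP-D3(BJ)/ma-def2-SVP (with p functions on hydrogen), both on the geometries optimised in a conductor-like polarizable continuum model of acetonitrile, in electronic energy, lowers the barrier, counted from the separated molecules, by 8.0 kcal/mol. I swap the medium for the second, and going from the gas phase to a conductor-like polarizable continuum model of acetonitrile at B3LYP-D3(BJ)/ma-def2-SVP (with p functions on hydrogen), both on the geometries optimised in a conductor-like polarizable continuum model of acetonitrile, in electronic energy, lowers the barrier, counted from the separated molecules, by 9.0 kcal/mol. For the third, going from the gas phase to a conductor-like polarizable continuum model of water at B3LYP-D3(BJ)/ma-def2-SVP (with p functions on hydrogen), both on the geometries optimised in a conductor-like polarizable continuum model of acetonitrile, in electronic energy, lowers the barrier, counted from the separated molecules, by 9.2 kcal/mol.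

One thing remains: where does the step lead? I look at the minimum at the product end, with N2-C3 in place and Br4 gone from C3, and compare it with the minimum at the reactant end.

The path ends with a reaction energy in electronic energy between the minima at the two ends of the path at B3LYP-D3(BJ)/ma-def2-SVP (with p functions on hydrogen) in a conductor-like polarizable continuum model of acetonitrile that comes to -21.0 kcal/mol.

The step shows a reaction energy in electronic energy between the minima at the two ends of the path at ωB97M-V/def2-TZVP//B3LYP-D3(BJ)/ma-def2-SVP (with p functions on hydrogen) in a conductor-like polarizable continuum model of acetonitrile that comes to -17.6 kcal/mol.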